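The question: what barrier does the reaction `c1[n:6]cc(O)c(c1OCc1cccnc1-c1ccnn1C(C)C)C=O.[CH3:8][Cl:7]>>c1(OCc2c(-c3ccnn3C(C)C)nccc2)c[n+:6](cc(O)c1C=O)[CH3:8].[Cl-:7]` have, and how long are the two changing bonds at its transition state?

On seeing the structures, the forecaster thought that the lone pair on N6 should attack C8 from behind and expel chloride. It reasoned that two neutral molecules would have to separate charge to form an ion pair. Chloride was thought to be only a moderate leaving group, which should add to the cost. The forecaster reasoned that the ring positions beside N6 bore only hydrogen and that the substituents would act through electronic effects. It expected the formyl group opposite N6 to withdraw electron density and to lower the nucleophilicity of that nitrogen. The forecaster thought that the oxygen substituents meta to N6 could donate little to that position. It argued that the large, polarisable substrate should help stabilise a charge-separated transition state. The forecaster concluded that these effects should nearly cancel and that the barrier should sit slightly above that of simple pyridine. It pictured a late transition state and expected the carbon-chlorine bond to be stretched a long way. The forecaster expected the forming bond from N6 to C8 to be fairly short there, though above its final length.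

The drawing shows a substitution of halide by a pyridine-type nitrogen.

N6-C8 forms and C8-Cl7 breaks. The drawn product has a formal positive charge on N6, with the methyl group attached there, and chloride stands beside it as the anion.

The origin of the energies and geometries is OrbMol v2 (a neural network potential).

Numbers mean gas-phase electronic energy, counted from the isolated molecules, unless noted.

For this step the computation finds a 32.9 kcal/mol barrier. A single initial conformer underlies the barrier.

The blind forecast of 31.0 kcal/mol for the barrier lies 1.9 kcal/mol under the calculated value.

Now the bonds at the transition state. The charges and the Wiberg bond orders were taken from GFN2-xTB.

The saddle point shows N6-C8 with a bond order of 0.51 at the transition state and C8-Cl7 with a bond order of 0.39.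

Next come the lengths of the new bond, where the computed structures have an N6-C8 separation of 1.48 Å at the product end and an N6-C8 distance of 1.85 Å in the transition state.

The guess of 1.93 Å for N6-C8 is 0.08 Å longer than the calculated value.

The bond to chlorine remains, with C8-Cl7 at 1.79 Å at the path's start in the reactant and a C8-Cl7 distance of 2.38 Å at the saddle in the optimised saddle point.

The guess of 2.40 Å for C8-Cl7 is 0.02 Å longer than the calculated value. The potential approximates ωB97M-V/def2-TZVPD.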